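On the left of the board we draw the diene `[CH2:6]=[CH:1]/[CH:2]=[CH:4]/Cl`: chlorine on C4, a methylene end at C6, and C1 and C2 between them. Opposite it we put the dienophile, `O=C/[CH:3]=[CH:7]/Cl` for the chloro member and `O=C/[CH:3]=[CH:7]/C(F)(F)F` for the trifluoromethyl member. In each of them C3 bears the aldehyde group and C7 bears the group we vary. Two bonds form, C6-C3 and C4-C7, and they close a ring of six atoms. C1-C2 rises to a double bond, while C6-C1, C2-C4 and C3-C7 each drop to a single bond. The one change we make sits right on a reacting atom: C7, the carbon that takes on the new bond to C4, and C4 carries the chlorine of the diene.

What would someone expect from these drawings alone? The forecaster reasoned that a trifluoromethyl group on C7 would withdraw purely inductively and reinforce the pull of the carbonyl. It thought that chlorine would withdraw inductively yet donate a lone pair into the double bond, and that this would leave the dienophile less electron-poor. The forecaster expected a more electron-poor dienophile to reach a lower transition state. It judged that the size of the trifluoromethyl group would count against it at the forming C4-C7 bond, but that this contact would cost less than the electronic gain. The forecaster concluded that the trifluoromethyl member would have the lower barrier, and it guessed a figure for the gap.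

Barriers are counted from the separated molecules; unless something else is named they are given in electronic energy, in the gas phase, at ωB97M-V/def2-TZVP//B3LYP-D3(BJ)/def2-SVP. On the order of the two members, the blind forecast that the trifluoromethyl member would have the lower barrier holds: the barrier in electronic energy above the separated molecules at ωB97M-V/def2-TZVP//B3LYP-D3(BJ)/def2-SVP in the gas phase for the trifluoromethyl member, 16.3 kcal/mol, is lower than that for the chloro member, 18.4 kcal/mol. The blind forecast of 1.5 kcal/mol for the gap by which the trifluoromethyl member would lie below the other, both barriers taken in electronic energy above the separated molecules at ωB97M-V/def2-TZVP//B3LYP-D3(BJ)/def2-SVP in the gas phase, came out 0.6 kcal/mol too small, which counts as a hit. Going from one member to the other, the barrier in electronic energy above the separated molecules at ωB97M-V/def2-TZVP//B3LYP-D3(BJ)/def2-SVP in the gas phase of the chloro member lies 2.1 kcal/mol above that of the trifluoromethyl member.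

Now we go to the board with each transition state in turn. By bond order is meant the Wiberg bond order in the IAO basis, by charge the IAO charge, at B3LYP-D3(BJ)/def2-SVP. Our group sits on C7. The bond we ask about next is C4-C7, and then C6-C3, with the charges on the atoms they join. Here the two members are about the same in the share of its change in bond order that C6-C3 has made, the share of its change in bond order that C4-C7 has made, the charge on C6, the charge on C4 and the charge on C3, all at the transition state. As for the place of the saddle point on the path, the transition state is early in both members.

That leaves the atom that carries the group we changed, and there the charge on C7 at the transition state of the trifluoromethyl member, -0.18 e, is more negative than that at the transition state of the chloro member, -0.12 e.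

And where does the step end? The reaction energy in electronic energy between the separate, relaxed molecules of the two sides at ωB97M-V/def2-TZVP//B3LYP-D3(BJ)/def2-SVP in the gas phase for the trifluoromethyl member, -46.3 kcal/mol, and that for the chloro member, -46.3 kcal/mol, are about the same.

We finish by writing the barriers from the geometry's own level beside the others on the board: the barrier in electronic energy above the separated molecules at B3LYP-D3(BJ)/def2-SVP in the gas phase for the trifluoromethyl member, 8.5 kcal/mol, is lower than that for the chloro member, 11.5 kcal/mol.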